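`CC[C:2]#[N+:8][CH2-:6].C/[CH:7]=[CH:9]/C=O`

Let us start with what stays the same in both reactions. One partner is `C/[CH:7]=[CH:9]/C=O` each time, with its double bond between C7 and C9, a methyl group on C7 and the aldehyde group on C9. The other partner always offers a chain of three atoms, C2, N8 and C6, drawn with a positive charge on N8 and a negative charge on C6. The two ends of that chain reach for the two ends of the double bond. C2-C7 forms, C6-C9 forms, C2-N8 drops from a triple to a double bond, and C7-C9 drops to a single bond. The product holds a five-membered ring.

Here is the step with the ethyl group, `CC[C:2]#[N+:8][CH2-:6].C/[CH:7]=[CH:9]/C=O>>CC[C:2]1=[N:8][CH2:6][C@H:9](C=O)[C@H:7]1C`, and here it is with hydrogen, `[CH:2]#[N+:8][CH2-:6].C/[CH:7]=[CH:9]/C=O>>C[C@@H:7]1[CH:2]=[N:8][CH2:6][C@H:9]1C=O`.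

Now the one change. The ethyl member starts from `[CH2-:6][N+:8]#[C:2]CC`, with an ethyl group on C2. The hydrogen member starts from `[CH:2]#[N+:8][CH2-:6]`, with a hydrogen atom in that position. The group therefore sits directly on an atom that gains a bond. What happens to the barrier when we make this swap? Does anything change at C2-C7, the new bond at that atom? Does C6-C9, at the other end of the chain, respond as well? And what happens to the charges?

We begin with the energy convention for the board. Energies are given in electronic energy at ωB97M-V/def2-TZVP//B3LYP-D3(BJ)/def2-SVP in the gas phase, unless something else is named, and a barrier is counted from the separated molecules. In the calculation, going from the hydrogen member to the ethyl member lowers the barrier in electronic energy above the separated molecules at ωB97M-V/def2-TZVP//B3LYP-D3(BJ)/def2-SVP in the gas phase by 2.0 kcal/mol, from 3.4 kcal/mol to 1.4 kcal/mol.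

Let us put the two transition states side by side, each with the aldehyde's carbonyl group s-trans to the C7-C9 double bond. For the bonds and atoms there, the bond orders are of Wiberg's kind, in the IAO basis and the charges are IAO charges, at B3LYP-D3(BJ)/def2-SVP. The transition state is early in both members. The bond to ask about is C2-C7, at the atom that carries the group, and then C6-C9. How far has each one come in the two members, and what charge do C7 and C9 carry? The calculation has an answer for all four: the two members are about the same in the share of its change in bond order that C2-C7 has made, the share of its change in bond order that C6-C9 has made, the charge on C7 and the charge on C9, all at the transition state.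

That leaves the two ends of the chain. At the carbon that bears the group, the charge on C2 at the transition state of the ethyl member, 0.05 e, is more positive than that at the transition state of the hydrogen member, -0.10 e. At the methylene end, the charge on C6 at the transition state of the hydrogen member, -0.20 e, is more positive than that at the transition state of the ethyl member, -0.23 e.

Where does each step end, once the ring stands? Here the reaction energy in electronic energy between the separate, relaxed molecules of the two sides at ωB97M-V/def2-TZVP//B3LYP-D3(BJ)/def2-SVP in the gas phase for the hydrogen member, -71.5 kcal/mol, is higher than that for the ethyl member, -73.9 kcal/mol.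

A second pair of barriers goes on the board, and the barrier in electronic energy above the separated molecules at B3LYP-D3(BJ)/def2-SVP in the gas phase for the ethyl member, -1.8 kcal/mol, is lower than that for the hydrogen member, 0.6 kcal/mol.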